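`C=C[C:6]#[N+:4][O-:2].O=C/[CH:1]=[CH:8]/C(F)(F)F>>C=C[C:6]1=[N:4][O:2][C@@H:1](C=O)[C@@H:8]1C(F)(F)F`

`C=C[C:6]#[N+:4][O-:2].O=C/[CH:1]=[CH:8]/c1ccco1>>C=C[C:6]1=[N:4][O:2][C@@H:1](C=O)[C@@H:8]1c1ccco1`

Each of the two reactions drawn here, read from left to right, is a 1,3-dipolar cycloaddition of a nitrile oxide to an alkene.

What stays the same in both is the nitrile oxide, a three-atom chain C6, N4, O2 with a vinyl group on C6, a positive formal charge on N4 and a negative one on O2. Also the same is the alkene half of the partner: a trans double bond C8-C1 with an aldehyde group on C1. Two new bonds form in each reaction, C6-C8 and O2-C1, and no bond breaks outright. C8-C1 drops to a single bond, and C6-N4, drawn triple in the nitrile oxide, is drawn double in the product. The one change is the group on C8: the trifluoromethyl member has a trifluoromethyl group there, the 2-furyl member a furan ring joined through the carbon next to its oxygen. That group sits directly on a reacting atom, C8, which gains the bond to C6, and it stands one carbon away from C1, which takes up O2. Each product is a five-membered ring of C6, N4, O2, C1 and C8, with no formal charges left. The vinyl group stays on C6 and the aldehyde on C1, and C1 and C8 each end up as a stereocentre carrying one hydrogen.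

All barriers here are electronic energies in the gas phase; for either member a barrier is the height above the separated molecules; two barriers that lie 1.0 kcal/mol or less apart count as too close to call; both levels are asked on one set of geometries, optimised at B3LYP-D3(BJ)/def2-SVP.

At B3LYP-D3(BJ)/def2-SVP one finds a barrier of 4.3 kcal/mol for the trifluoromethyl member and of 10.3 kcal/mol for the 2-furyl member; between the two lies a gap of 6.0 kcal/mol, the trifluoromethyl member being the lower.

The trifluoromethyl member comes to a barrier of 9.4 kcal/mol at B3LYP-D3(BJ)/def2-TZVP, the 2-furyl member to one of 14.7 kcal/mol; between the two lies a gap of 5.3 kcal/mol, the trifluoromethyl member being the lower.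

With the change of level the trifluoromethyl member's barrier moves by +5.1 kcal/mol and the 2-furyl member's by +4.4 kcal/mol; the 2-furyl member's barrier less the trifluoromethyl member's makes a gap of +6.0 kcal/mol before the change and of +5.3 kcal/mol after, a move of 0.7 kcal/mol.

Among 781 counted pairs that 884 reactions of the class form, the median size of a barrier's move is 2.8 kcal/mol, that of a gap's move 0.3 kcal/mol; 0.7 kcal/mol or less holds for eight of ten gaps; 445 of the pairs have a gap that is called at B3LYP-D3(BJ)/def2-SVP: at B3LYP-D3(BJ)/def2-TZVP the order is kept in 378 of these, turned round in none and too close to call in 67; this pair is one of those counted.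

With a further pair of the class in view, what the gap is at B3LYP-D3(BJ)/def2-SVP serves as the estimate at B3LYP-D3(BJ)/def2-TZVP, and 0.7 kcal/mol is what eight of ten keep within; a barrier by itself moves by 2.8 kcal/mol in the median, at least twice as far as a gap (0.3 kcal/mol); what is counted is how the change of level carries through a pair, not the error of either level.

Worked on this pair: a move of 0.7 kcal/mol, within the 0.7 kcal/mol that eight of ten keep; the order of the two holds, with the trifluoromethyl member the lower at B3LYP-D3(BJ)/def2-SVP as at B3LYP-D3(BJ)/def2-TZVP.

How often such an estimate holds was counted on some computed cases of the class; for further cases it may hold less often.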